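`Fc1c(F)c(F)c([N:6]=[N+:5]=[N-:7])c(F)c1F.C[C:4](C)=[CH2:2]>>C[C:4]1(C)[N:7]=[N:5][N:6](c2c(F)c(F)c(F)c(F)c2F)[CH2:2]1`

`C[N:6]=[N+:5]=[N-:7].C[C:4](C)=[CH2:2]>>C[N:6]1[N:5]=[N:7][C:4](C)(C)[CH2:2]1`

Taken from left to right as drawn, each of the two reactions is a 1,3-dipolar cycloaddition of an azide to an alkene.

One group changes between the two drawings: N6 carries a pentafluorophenyl group in the pentafluorophenyl member and a methyl group in the methyl member. The pentafluorophenyl group is a six-carbon ring, joined to N6 through one ring carbon, with a fluorine on each of the other five. The methyl group is a single carbon with three hydrogens.

On the left-hand side of each member stand two separate molecules. One is the azide, a chain of three nitrogens, N6, N5 and N7, drawn with a double bond N6-N5, a double bond N5-N7, a positive charge on N5 and a negative charge on N7. The other is the alkene, with a methylene end at C2 and two methyl groups on C4; C2 and C4 are joined by a double bond.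

On the right-hand side of each member stands one molecule with a five-membered ring of N6, N5, N7, C4 and C2. Two bonds are new there, N6-C2 and N7-C4, and they join the two molecules of the left-hand side. C2-C4 drops to a single bond, and N6-N5 drops to a single bond. The charges on N5 and N7 are gone from the drawing. The changed group sits directly on N6, an atom whose bonds change, on both sides of both members: at the end of the nitrogen chain on the left, and on the ring nitrogen between N5 and C2 on the right.

Either member's reaction energy is a difference between the separate, relaxed molecules of the two sides: right-hand side less left-hand side; a difference of 1.0 kcal/mol or less is too close to call; above that, the lower reaction energy is the more negative or less positive one; the four numbers rest on the structures optimised in the gas phase; the four reaction energies are electronic energies, computed at B3LYP-D3(BJ)/def2-SVP.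

For the reaction energy in the gas phase the calculation returns -27.9 kcal/mol for the pentafluorophenyl member and -29.0 kcal/mol for the methyl member: a difference of 1.1 kcal/mol, and the methyl member lies lower.

Taken in a conductor-like polarizable continuum model of toluene, the reaction energy is -28.9 kcal/mol in the pentafluorophenyl member's case and -29.7 kcal/mol in the methyl member's; neither is named as the lower, since 0.8 kcal/mol is too close to call.

The methyl member's reaction energy less the pentafluorophenyl member's equals the energy of an exchange on paper, in which the methyl member's reaction runs forwards and the pentafluorophenyl member's backwards.

The shifts from the gas phase to the conductor-like model of toluene are -1.0 kcal/mol (the pentafluorophenyl member) and -0.7 kcal/mol (the methyl member); with its sign, the difference is -1.1 kcal/mol before and -0.8 kcal/mol after the change, 0.3 kcal/mol apart.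

For this class the count runs over 837 pairs, which draw on 758 reactions: a pair's difference changes by a median of 0.3 kcal/mol, against 0.5 kcal/mol for a reaction energy alone, both as sizes; in eight pairs out of ten the change is 0.7 kcal/mol or less; 574 pairs can be ranked in the gas phase, and in the conductor-like model of toluene the ranking is unchanged in 541, reversed in none and lost, as too close, in 33; the pairs counted for the class include this pair.

For a pair of the class that was not counted, take the difference as it stands in the gas phase and use that value in the conductor-like model of toluene: eight pairs out of ten stay within 0.7 kcal/mol; in 541 of the 574 ranked pairs the lower member stays the same; one reaction energy alone shifts by 0.5 kcal/mol in the median, more than the 0.3 kcal/mol of a difference but short of double; what is measured is the change of medium, not the error of the continuum model.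

This pair's own difference changes by 0.3 kcal/mol between the two settings, within the rule's 0.7 kcal/mol; and a ranking is possible in the gas phase (the methyl member lower) but not in the conductor-like model of toluene.

How often such an estimate holds was counted on some computed cases of the class; for further cases it may hold less often.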